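How high is the barrier of `Fc1ccccc1[C:7]#[N+:9][S-:6].C[C:4]#[C:5]C=O>>C[c:4]1[c:7](-c2ccccc2F)[n:9][s:6][c:5]1C=O`, and how far does that number differ from one calculation to the next?

Start with the bonds. C7-C4 and S6-C5 are the two that form, and the two whose order goes down are C7-N9 and C4-C5. Nothing breaks outright: every reacting atom keeps the neighbours it has on the left of the arrow and takes on a new one or none.

Now look at what carries those bonds. The one reactant, `Fc1ccccc1[C:7]#[N+:9][S-:6]`, holds a chain of three atoms, C7, N9 and S6, attached to a benzene ring. C7 is joined by a triple bond to N9, and N9 by a single bond to S6. N9 carries a formal positive charge and S6 a formal negative one, so the drawing puts the two charges on neighbouring atoms. S6 is the end of the chain, with no other neighbour. C7 holds the benzene ring, and the fluorine stands on the ring carbon next to the one attached to C7.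

The other reactant, `C[C:4]#[C:5]C=O`, has its triple bond between C4 and C5. C4 carries the methyl group, and C5 carries the aldehyde group.

Now pair the ends. The three-atom chain offers C7 and S6, and the alkyne offers C4 and C5. Joining each end to one carbon closes a ring of five atoms. The arrow gives the pairing: C7 goes to the methyl-bearing C4, and S6 goes to the aldehyde-bearing C5.

Read the product the same way. In `C[c:4]1[c:7](-c2ccccc2F)[n:9][s:6][c:5]1C=O` the ring runs C4, C7, N9, S6, C5 and back to C4. The fluorophenyl group stands on C7, next to N9. The methyl group stands on C4, between C7 and C5. The aldehyde group stands on C5, next to S6. The formal charges of N9 and S6 are gone. All of this is one step, so there is one saddle point and one barrier to ask about.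

Each number in a solvent rests on single points at the gas-phase geometries, in electronic energy at B3LYP-D3(BJ)/def2-SVP, and is set against the gas phase; the barrier is counted from the complex of the two partners; up to 0.5 kcal/mol counts as about the same.

For this step the calculation finds a barrier of 16.3 kcal/mol in the gas phase.

Acetonitrile lowers the barrier by 0.8 kcal/mol in the conductor-like model and lowers it by 0.2 kcal/mol in SMD: the second counts as about the same as in the gas phase.

Toluene lowers the barrier by 0.5 kcal/mol in the conductor-like model and raises it by 0.5 kcal/mol in SMD: both count as about the same as in the gas phase.

Between the two solvents in the conductor-like model the barrier differs by 0.3 kcal/mol, which counts as about the same.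

Charges are IAO charges.

The labelled atoms are, as drawn, C7, N9 and S6 of the one reactant and C4 and C5 of the other: C7-C4 and S6-C5 form at them, and the order of C7-N9 and C4-C5 goes down.

At the transition state the labelled atoms bear about as much charge, signs aside, as at the reactant end of the path.

Take 100 steps computed alike whose labelled atoms bear about as much charge, signs aside, at the transition state: acetonitrile in the conductor-like model lowers the barrier in 47 of them, leaves it about the same in 35 and raises it in 18; this step is among the 47 with the lower barrier; in SMD acetonitrile leaves this step's barrier about the same.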